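`C[c:3]1[n:1][n:5](-c2cccc(OC(F)(F)F)c2)[c:7](=O)[o:4]1`

A: The drawn ring has five atoms: C3, N1, N5, C7 and O4. A methyl group sits on C3, an aryl ring bearing a trifluoromethoxy group sits on N5, and C7 carries a carbonyl oxygen.

B: And O4?

A: O4 links C3 to C7. The reaction as drawn runs `C[c:3]1[n:1][n:5](-c2cccc(OC(F)(F)F)c2)[c:7](=O)[o:4]1>>C[C:3]#[N+:1][N-:5]c1cccc(OC(F)(F)F)c1.O=[C:7]=[O:4]`.

B: Which bonds must break?

A: C3-O4 breaks and N5-C7 breaks. C7 departs with O4 and its carbonyl oxygen, and the right side draws a triple bond between C3 and N1, with a positive charge on N1 and a negative charge on N5. The step drawn here, read from left to right, is a loss of carbon dioxide from a 1,3,4-oxadiazol-2(3H)-one to a nitrile imine.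

B: On which geometries do the numbers stand?

A: The saddle point and the minima on both sides were optimised at B3LYP-D3(BJ)/def2-SVP in the gas phase. Every other level here is a single point on those geometries.

B: Two questions, then. How high is the saddle point above the reactant, and how far does that number differ from one level to the next?

A: Energies are given in electronic energy at B3LYP-D3(BJ)/def2-SVP in the gas phase, unless something else is named, and a barrier is counted from the reactant at its lowest located minimum. The calculation finds a barrier in electronic energy above the reactant at its lowest located minimum at B3LYP-D3(BJ)/def2-SVP in the gas phase that comes to 53.8 kcal/mol. Beside it stands a 43.8 kcal/mol reaction energy in electronic energy between the separate, relaxed molecules of the two sides at B3LYP-D3(BJ)/def2-SVP in the gas phase.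

B: What does B3LYP/def2-SVP give on those geometries?

A: This single point gives a barrier in electronic energy above the reactant at its lowest located minimum at B3LYP/def2-SVP//B3LYP-D3(BJ)/def2-SVP in the gas phase that comes to 53.6 kcal/mol. It also gives a 39.1 kcal/mol reaction energy in electronic energy between the separate, relaxed molecules of the two sides at B3LYP/def2-SVP//B3LYP-D3(BJ)/def2-SVP in the gas phase. Set against B3LYP-D3(BJ)/def2-SVP, B3LYP/def2-SVP//B3LYP-D3(BJ)/def2-SVP moves the barrier, counted from the reactant at its lowest located minimum, by 0.2 kcal/mol, which counts as about the same, both in electronic energy in the gas phase.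

B: And M06-2X/6-31G(d)?

A: Here the calculation has a barrier in electronic energy above the reactant at its lowest located minimum at M06-2X/6-31G(d)//B3LYP-D3(BJ)/def2-SVP in the gas phase that comes to 62.1 kcal/mol. With it comes a 52.0 kcal/mol reaction energy in electronic energy between the separate, relaxed molecules of the two sides at M06-2X/6-31G(d)//B3LYP-D3(BJ)/def2-SVP in the gas phase. Set against B3LYP-D3(BJ)/def2-SVP, M06-2X/6-31G(d)//B3LYP-D3(BJ)/def2-SVP raises the barrier, counted from the reactant at its lowest located minimum, by 8.4 kcal/mol, both in electronic energy in the gas phase.

B: And M06-2X/def2-TZVP, the last of the four?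

A: This one yields a barrier in electronic energy above the reactant at its lowest located minimum at M06-2X/def2-TZVP//B3LYP-D3(BJ)/def2-SVP in the gas phase that comes to 58.9 kcal/mol. Alongside stands a 45.0 kcal/mol reaction energy in electronic energy between the separate, relaxed molecules of the two sides at M06-2X/def2-TZVP//B3LYP-D3(BJ)/def2-SVP in the gas phase. Set against B3LYP-D3(BJ)/def2-SVP, M06-2X/def2-TZVP//B3LYP-D3(BJ)/def2-SVP raises the barrier, counted from the reactant at its lowest located minimum, by 5.1 kcal/mol, both in electronic energy in the gas phase.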